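`[CH:2]#[N+:1][O-:6].CS[CH:7]=[CH2:5]>>CS[C@H:7]1[O:6][N:1]=[CH:2][CH2:5]1`

`COc1ccc([C:2]#[N+:1][O-:6])cc1.CS[CH:7]=[CH2:5]>>COc1ccc([C:2]2=[N:1][O:6][C@@H:7](SC)[CH2:5]2)cc1`

One class holds both reactions shown: taken from left to right as drawn, either one is a 1,3-dipolar cycloaddition of a nitrile oxide to an alkene.

Same in both: the left-hand side pairs a nitrile oxide, with its chain of C2, N1 and O6, and one alkene, whose C7 carries the methylthio group and whose C5 is the methylene end. The right-hand side is one molecule in each case, with a five-membered ring of O6, N1, C2, C5 and C7. Two new bonds close that ring, and they are the same two in both members: C2-C5 forms and O6-C7 forms. No connection between two atoms is gone outright. C5-C7, double on the left, drops to a single bond. C2-N1 is a triple bond on the left and a double bond on the right. N1 bears a formal positive charge and O6 a formal negative charge on the left; the right-hand side has no formal charges.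

The one group that differs sits on C2. In the hydrogen member, C2 carries a hydrogen atom; in the 4-methoxyphenyl member, it carries the 4-methoxyphenyl group, joined through a carbon of the benzene ring. On both sides of each reaction, the group stands directly on an atom whose bonds change: the nitrile oxide carbon on the left, the ring carbon double-bonded to N1 on the right. The methoxy group stands para to C2 on the benzene ring, on no atom whose bonds change.

Lower means more negative or less positive, and a lower member is named only where the two differ by more than 1.0 kcal/mol; neither the kind of energy nor the medium changes: each number is an electronic reaction energy in the gas phase; the same structures, those optimised at B3LYP-D3(BJ)/def2-SVP, are used at both levels; for both members the reaction energy is taken between the separate, relaxed molecules of the two sides, right-hand side less left-hand side.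

At B3LYP/def2-SVP the hydrogen member shows a reaction energy of -39.4 kcal/mol, the 4-methoxyphenyl member one of -37.9 kcal/mol: a difference of 1.5 kcal/mol, and the hydrogen member lies lower.

At B3LYP-D3(BJ)/def2-SVP the reaction energy of the hydrogen member is -44.1 kcal/mol and that of the 4-methoxyphenyl member -44.7 kcal/mol: a difference of 0.6 kcal/mol, too close to call.

The difference, the 4-methoxyphenyl member's reaction energy less the hydrogen member's, is itself a reaction energy: that of a formal exchange, the 4-methoxyphenyl member's reaction run forwards and the hydrogen member's run backwards.

Between B3LYP/def2-SVP and B3LYP-D3(BJ)/def2-SVP the shifts in reaction energy are -4.7 kcal/mol for the hydrogen member, -6.8 kcal/mol for the 4-methoxyphenyl member; the difference reads +1.5 kcal/mol at B3LYP/def2-SVP and -0.6 kcal/mol at B3LYP-D3(BJ)/def2-SVP and so changes by 2.1 kcal/mol.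

For this class the count runs over 865 pairs, which draw on 961 reactions: one reaction energy shifts by 7.4 kcal/mol and a pair's difference by 0.6 kcal/mol (median sizes); in eight pairs out of ten the difference changes by 1.3 kcal/mol at most; 597 pairs can be ranked at B3LYP/def2-SVP, and at B3LYP-D3(BJ)/def2-SVP the ranking is unchanged in 528, reversed in 8 and lost, as too close, in 61; that count includes this pair.

If the pair is a new one of this class, the difference at B3LYP-D3(BJ)/def2-SVP can be put equal to the one at B3LYP/def2-SVP, a rule that is off by 1.3 kcal/mol or less eight times out of ten; the ranking is kept in 528 of 597 ranked pairs; one reaction energy alone shifts by 7.4 kcal/mol in the median, at least double the 0.6 kcal/mol of a difference; whether either level is right in itself, these counts do not say.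

This pair's own difference changes by 2.1 kcal/mol between the two settings, outside the rule's 1.3 kcal/mol; the ranking that can be given at B3LYP/def2-SVP, with the hydrogen member lower, is too close to call at B3LYP-D3(BJ)/def2-SVP.

How often such an estimate holds was counted on some computed cases of the class; for further cases it may hold less often.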